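Start with what sits on the reacting atoms. In `C[C:4](C)=[N+:3]=[N-:2]` the carbon C4 carries two methyl groups and is joined to N3, which is joined to the terminal N2. In `[CH2:5]=[C:1](C)OC` the carbon C1 carries a methyl group and a methoxy group, while C5 is a plain methylene end. The product `CO[C@@:1]1(C)[CH2:5][N:2]=[N:3][C:4]1(C)C` is a five-membered ring. To get there, C4-C1 forms and N2-C5 forms, and C1-C5 and C4-N3 drop to single bonds. The reacting atoms form a ring of five atoms at the saddle point. Note to self: C4-C1 joins two carbons that bear no hydrogen.

Before any number, the forecast from structures alone. The forecaster reasoned that the diazo carbon is the nucleophilic end of its molecule, so that it should prefer an electron-poor alkene. The forecaster judged the methoxy-bearing alkene to be electron-rich, which should mismatch the partners and raise the barrier. It also reasoned that joining the two most substituted carbons would cost extra on the way up. For the reaction energy the forecaster expected a strong release from trading two pi bonds for two sigma bonds, and it thought that the substituents around the new carbon-carbon bond would trim that release somewhat.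

Convention for these notes: what follows is electronic energy at ωB97M-V/def2-TZVP on geometries from B3LYP-D3(BJ)/def2-SVP in the gas phase wherever nothing else is named, with each barrier counted from the separated molecules. For the climb the calculation gives a barrier of 20.5 kcal/mol in electronic energy above the separated molecules at ωB97M-V/def2-TZVP//B3LYP-D3(BJ)/def2-SVP in the gas phase. The blind forecast of 24.0 kcal/mol for the barrier in electronic energy above the separated molecules at ωB97M-V/def2-TZVP//B3LYP-D3(BJ)/def2-SVP in the gas phase was 3.5 kcal/mol too high. The other side of the step comes out as a -34.1 kcal/mol reaction energy in electronic energy between the separate, relaxed molecules of the two sides at ωB97M-V/def2-TZVP//B3LYP-D3(BJ)/def2-SVP in the gas phase. On that reaction energy, the blind forecast of -31.0 kcal/mol for the reaction energy in electronic energy between the separate, relaxed molecules of the two sides at ωB97M-V/def2-TZVP//B3LYP-D3(BJ)/def2-SVP in the gas phase was 3.1 kcal/mol too high.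

Now the same saddle point in other kinds of energy. With vibrations at their lowest level counted in, I get a barrier of 21.8 kcal/mol in electronic energy with zero-point energy above the separated molecules at ωB97M-V/def2-TZVP//B3LYP-D3(BJ)/def2-SVP in the gas phase. The next kind is a barrier of 20.9 kcal/mol in enthalpy above the separated molecules at ωB97M-V/def2-TZVP//B3LYP-D3(BJ)/def2-SVP in the gas phase. The free energy of activation is the free-energy difference between the saddle point and the starting molecules, with thermal and entropy terms included. At the usual gas standard state the computed value is a barrier of 35.1 kcal/mol in free energy (harmonic, 1 atm) above the separated molecules at ωB97M-V/def2-TZVP//B3LYP-D3(BJ)/def2-SVP in the gas phase. As a shift, going from electronic energy to free energy (harmonic, 1 atm) at B3LYP-D3(BJ)/def2-SVP in the gas phase raises the barrier, counted from the separated molecules, by 14.7 kcal/mol. Treating the low modes differently leaves a barrier of 35.5 kcal/mol in free energy (low modes after Grimme, 1 atm) above the separated molecules at ωB97M-V/def2-TZVP//B3LYP-D3(BJ)/def2-SVP in the gas phase. Changing the standard state yields a barrier of 33.2 kcal/mol in free energy (harmonic, 1 M) above the separated molecules at ωB97M-V/def2-TZVP//B3LYP-D3(BJ)/def2-SVP in the gas phase, and with both changes there is a barrier of 33.6 kcal/mol in free energy (low modes after Grimme, 1 M) above the separated molecules at ωB97M-V/def2-TZVP//B3LYP-D3(BJ)/def2-SVP in the gas phase.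

Last, same geometries, different levels: the barrier in electronic energy above the separated molecules in the gas phase, always with the saddle point and the minima on both sides as optimised at B3LYP-D3(BJ)/def2-SVP, comes to 16.7 kcal/mol at B3LYP-D3(BJ)/def2-SVP, 17.5 kcal/mol at M06-2X/6-31G(d), 19.0 kcal/mol at PBE0-D3(BJ)/def2-TZVP, 22.8 kcal/mol at ωB97X-D/def2-TZVP and 20.5 kcal/mol at ωB97M-V/def2-TZVP. Against the geometry's own level, set against B3LYP-D3(BJ)/def2-SVP, M06-2X/6-31G(d)//B3LYP-D3(BJ)/def2-SVP moves the barrier, counted from the separated molecules, by 0.8 kcal/mol, which counts as about the same, both in electronic energy in the gas phase. Next, set against B3LYP-D3(BJ)/def2-SVP, PBE0-D3(BJ)/def2-TZVP//B3LYP-D3(BJ)/def2-SVP raises the barrier, counted from the separated molecules, by 2.3 kcal/mol, both in electronic energy in the gas phase. Finally, set against B3LYP-D3(BJ)/def2-SVP, ωB97X-D/def2-TZVP//B3LYP-D3(BJ)/def2-SVP raises the barrier, counted from the separated molecules, by 6.1 kcal/mol, both in electronic energy in the gas phase.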